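Which bonds change in the step `COc1ccccc1[N+:8]([CH-:5][CH:1]=[CH2:7])=[CH2:2]>>COc1ccccc1[N:8]1[CH:5]=[CH:1][CH2:7][CH2:2]1`, and between which labelled atoms? N8 bears a benzene ring with a methoxy group on the ring carbon next to the one joined to N8. C2 is a methylene end, double-bonded to N8, and C7 is a second methylene end, double-bonded to C1. C5 and C1 hold one hydrogen each. The step drawn here, read from left to right, is a 1,5-electrocyclisation of a C-vinyl azomethine ylide. The reactant is an open chain of five atoms, C2, N8, C5, C1 and C7, with the methoxyphenyl group on N8 as its one branch, a formal positive charge on N8 and a formal negative charge on C5. The product is a dihydropyrrole, a five-membered ring of N8, C5, C1, C7 and C2, with the methoxyphenyl group on its nitrogen and no formal charge on any atom. One bond is new on the product side: C2-C7 forms and joins the two methylene ends, each now a ring carbon with two hydrogens. No bond is lost outright. N8-C2 drops to a single bond, and C1-C7 drops to a single bond. C5-C1 rises to a double bond, with C5 bonded to N8. One set of geometries, optimised at B3LYP-D3(BJ)/def2-SVP, serves both levels; by reaction energy is meant the difference between the reactant and the product, each at its lowest located minimum; electronic energies in the gas phase are used throughout. The reaction energy of this step is -41.8 kcal/mol at B3LYP-D3(BJ)/def2-SVP, -46.7 kcal/mol at ωB97M-V/def2-TZVP: a shift of -4.9 kcal/mol. Within the class, over 124 counted steps, shifts run from -8.1 kcal/mol to -3.9 kcal/mol in eight cases of ten, with a median of -6.4 kcal/mol; this step is among those counted and lies inside that span. For a further step of this class, its reaction energy at B3LYP-D3(BJ)/def2-SVP less 6.4 kcal/mol stands for the one at ωB97M-V/def2-TZVP; the margin is 2.5 kcal/mol (how far the span above reaches from its median); that margin is on the change of level alone. Applied to this step, the rule turns -41.8 kcal/mol into -48.2 kcal/mol (less 6.4 kcal/mol); the value computed at ωB97M-V/def2-TZVP is -46.7 kcal/mol, a gap of 1.5 kcal/mol, inside the margin.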